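Look at the bonds you have to make in `C/[CH:2]=[CH:4]/[CH:1]=[CH:8]/Cl.COC(OC)[CH:5]=[O:7]>>COC(OC)[C@@H:5]1[C@H:2](C)[CH:4]=[CH:1][C@H:8](Cl)[O:7]1`: C2-C5 and C8-O7 form. What happens to the bonds already there? C2-C4 drops to a single bond, C1-C8 drops to a single bond, C5-O7 drops to a single bond, and C4-C1 rises to a double bond. Now read the substituents off the drawing. C2 carries the methyl group, C8 the chlorine and C5 the dimethoxymethyl group. Walk round the new ring of the product and you pass O7, C5, C2, C4, C1 and C8, six atoms in all.

The step drawn here, read from left to right, is a hetero-Diels-Alder reaction of a diene with a heterodienophile.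

The saddle point and the minima on both sides were optimised at B3LYP-D3(BJ)/def2-SVP. At the saddle point the reacting atoms form a ring of six atoms, and the transition state is endo. Every other level you meet today is a single point on those same structures. Two questions are open. How high is the barrier at the level of the geometry? And how far does that number differ from level to level?

Unless something else is named, barriers are counted from the separated molecules and given in electronic energy, in the gas phase, at B3LYP-D3(BJ)/def2-SVP. On that footing the calculation gives a barrier that comes to 17.2 kcal/mol above the separated molecules, in electronic energy at B3LYP-D3(BJ)/def2-SVP in the gas phase. The reaction itself carries a -30.8 kcal/mol reaction energy between the separate, relaxed molecules of the two sides, in electronic energy at B3LYP-D3(BJ)/def2-SVP in the gas phase.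

Now keep the structures and change the level. What do you get at B3LYP/6-31G(d)? You get a barrier that comes to 27.0 kcal/mol above the separated molecules, in electronic energy at B3LYP/6-31G(d)//B3LYP-D3(BJ)/def2-SVP in the gas phase. Beside it stands a -18.8 kcal/mol reaction energy between the separate, relaxed molecules of the two sides, in electronic energy at B3LYP/6-31G(d)//B3LYP-D3(BJ)/def2-SVP in the gas phase. From B3LYP-D3(BJ)/def2-SVP to B3LYP/6-31G(d)//B3LYP-D3(BJ)/def2-SVP the barrier, counted from the separated molecules, rises by 9.8 kcal/mol; both barriers are in electronic energy in the gas phase.

Keep the basis set of that level and take M06-2X/6-31G(d). Here the saddle point carries a barrier that comes to 19.4 kcal/mol above the separated molecules, in electronic energy at M06-2X/6-31G(d)//B3LYP-D3(BJ)/def2-SVP in the gas phase. The two sides of the reaction show a -35.4 kcal/mol reaction energy between the separate, relaxed molecules of the two sides, in electronic energy at M06-2X/6-31G(d)//B3LYP-D3(BJ)/def2-SVP in the gas phase. From B3LYP-D3(BJ)/def2-SVP to M06-2X/6-31G(d)//B3LYP-D3(BJ)/def2-SVP the barrier, counted from the separated molecules, rises by 2.2 kcal/mol; both barriers are in electronic energy in the gas phase.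

Now the basis set changes as well: what does M06-2X/def2-TZVP give? On those same geometries you get a barrier that comes to 22.9 kcal/mol above the separated molecules, in electronic energy at M06-2X/def2-TZVP//B3LYP-D3(BJ)/def2-SVP in the gas phase. For the two sides you find a -28.8 kcal/mol reaction energy between the separate, relaxed molecules of the two sides, in electronic energy at M06-2X/def2-TZVP//B3LYP-D3(BJ)/def2-SVP in the gas phase. From B3LYP-D3(BJ)/def2-SVP to M06-2X/def2-TZVP//B3LYP-D3(BJ)/def2-SVP the barrier, counted from the separated molecules, rises by 5.7 kcal/mol; both barriers are in electronic energy in the gas phase.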